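Which bonds have to be made and broken in `C1CC([C:4]2=[CH:1][CH2:9][N:8]=[N:5][CH2:2]2)C1>>C1CC([C:4]([CH:1]=[CH2:9])=[CH2:2])C1.[N:5]#[N:8]`? Two bonds break, C2-N5 and C9-N8, and these are the two carbon-nitrogen bonds of the reactant. The remaining changes all fall on bonds already present: C2-C4 and C1-C9 each rise to a double bond, C4-C1 drops to a single bond, and N8-N5 rises to a triple bond. As drawn, from left to right, this step is a retro-Diels-Alder loss of dinitrogen from a 3,6-dihydropyridazine to a diene.

How is the reactant `[CH:1]1=[C:4](C2CCC2)[CH2:2][N:5]=[N:8][CH2:9]1` built? It holds one six-membered ring of four carbon atoms and two nitrogen atoms. Going round the ring, the atoms run C4, C1, C9, N8, N5, C2 and back to C4. The ring has two double bonds, one between C4 and C1 and one between N8 and N5. The methylene carbons C9 and C2 link these two units on either side.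

What sits at the reacting atoms? C4 bears a cyclobutyl group, the one substituent on the ring, and none of the bonds of that four-membered ring changes. C1 bears one hydrogen, C9 and C2 bear two each, and N5 and N8 bear no hydrogen or other group. The two breaking bonds differ as drawn: C2-N5 stands next to the substituted carbon C4, and C9-N8 stands next to C1, which carries hydrogen.

What is new in the products? The six-membered ring is gone. C2 and C9 are now the methylene ends of the open diene `[CH2:9]=[CH:1][C:4](=[CH2:2])C1CCC1`, with the cyclobutyl group on C4, and N5 and N8 leave as dinitrogen, bonded to one another alone.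

Barriers from the reactant at its lowest located minimum, in electronic energy, in the gas phase, on geometries optimised at B3LYP-D3(BJ)/def2-SVP. From B3LYP-D3(BJ)/def2-SVP to ωB97M-V/def2-TZVP this step's barrier goes from 10.6 kcal/mol to 13.8 kcal/mol: by +3.2 kcal/mol. The class's own record, 326 steps computed alike: a median move of +3.3 kcal/mol, eight of ten from +2.5 kcal/mol to +4.4 kcal/mol: this step lies inside that span. A next step of this class computed alike: its barrier at B3LYP-D3(BJ)/def2-SVP plus the class's median, give or take 1.1 kcal/mol, is what to expect at ωB97M-V/def2-TZVP: it held in eight of ten or more of these steps. Held against this step: the sum, 13.9 kcal/mol, lies 0.1 kcal/mol from the barrier at ωB97M-V/def2-TZVP, 13.8 kcal/mol: inside the allowance.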